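`CO[C:1](=[CH2:2])[O:9][CH2:3][C:8]#[C:7]c1cccc([N+](=O)[O-])c1`

What does the barrier do when the group on C7 goes from benzyl to 3-nitrophenyl and the rest of the molecule stays put? Let us draw the 3-nitrophenyl member on the board: `CO[C:1](=[CH2:2])[O:9][CH2:3][C:8]#[C:7]c1cccc([N+](=O)[O-])c1>>CO[C:1]([CH2:2][C:7](c1cccc([N+](=O)[O-])c1)=[C:8]=[CH2:3])=[O:9]`. We read it from the left. C2 is the methylene end of the double bond to C1, and C7 and C8 carry the triple bond. C2-C7 forms, and in the same step O9-C3 breaks. C1-O9 rises to a double bond, C2-C1 drops to a single bond, C7-C8 drops to a double bond, and C3-C8 rises to a double bond. The reacting atoms C1, C2, C7, C8, C3 and O9 form a ring of six atoms at the transition state.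

The benzyl member, `[CH2:2]=[C:1](OC)[O:9][CH2:3][C:8]#[C:7]Cc1ccccc1`, differs in one place, the group on C7: a methylene group stands between C7 and the ring, and the ring has no nitro group. The change therefore sits directly on an atom that gains a bond.

So we have some questions for the board. Does the barrier move, and in which direction? Do the two bonds stand at different stages at the transition state? What charge does C7 carry? Where does the step end?

We need a convention for the energies: unless something else is named, an energy here is an electronic energy at ωB97M-V/def2-TZVP on geometries from B3LYP-D3(BJ)/def2-SVP in the gas phase and a barrier is counted from the minimum at the reactant end of the path. Here the calculation finds that from the benzyl member to the 3-nitrophenyl member the barrier in electronic energy above the minimum at the reactant end of the path at ωB97M-V/def2-TZVP//B3LYP-D3(BJ)/def2-SVP in the gas phase goes up by 1.2 kcal/mol, from 21.9 kcal/mol to 23.1 kcal/mol.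

Now for the transition states, and a word on our terms: the bond orders are of Wiberg's kind, in the IAO basis and the charges are IAO charges, at B3LYP-D3(BJ)/def2-SVP. We start with C2-C7, the new bond at the changed carbon. Then we go to O9-C3: C3 is joined to C8, and C8 to C7. Side by side in the calculation, the two members are about the same in the share of its change in bond order that C2-C7 has made, the share of its change in bond order that O9-C3 has made, the charge on C2, the charge on O9 and the charge on C3, all at the transition state. As for the position of the saddle point on the path, the transition state is early in both members.

That leaves C7 itself. The computed transition states have a charge of 0.01 e on C7 at the transition state of the benzyl member, and next to it we write a charge of -0.01 e on C7 at the transition state of the 3-nitrophenyl member.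

Where does each path end? The reaction energy in electronic energy between the minima at the two ends of the path at ωB97M-V/def2-TZVP//B3LYP-D3(BJ)/def2-SVP in the gas phase for the benzyl member, -41.1 kcal/mol, and that for the 3-nitrophenyl member, -41.0 kcal/mol, are about the same.

We take one more look at the barriers, now with the method that produced the geometries. In the calculation, the benzyl member has a barrier of 17.2 kcal/mol in electronic energy above the minimum at the reactant end of the path at B3LYP-D3(BJ)/def2-SVP in the gas phase for the benzyl member. The 3-nitrophenyl member has a barrier of 18.7 kcal/mol in electronic energy above the minimum at the reactant end of the path at B3LYP-D3(BJ)/def2-SVP in the gas phase for the 3-nitrophenyl member.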